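Let us start with what sits on the reacting atoms in `C[C:7]#[N+:6][CH2-:1].CCO[CH:5]=[C:2](C)C>>CCO[C@H:5]1[C:7](C)=[N:6][CH2:1][C:2]1(C)C`. In the first molecule, C7 carries a methyl group and is joined to N6, which carries the formal positive charge; C1, on the other side of N6, is a methylene end with the formal negative charge. In the second molecule, C5 carries an ethoxy group and one hydrogen, and C2 carries two methyl groups. So one end of the carbon-carbon double bond bears oxygen and the other bears no hydrogen at all. Two bonds form, C7-C5 and C1-C2, while C5-C2 drops to a single bond and C7-N6 drops to a double bond. The product is a five-membered ring with one nitrogen in it, and that ring holds a carbon-nitrogen double bond.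

The step drawn here, read from left to right, is a 1,3-dipolar cycloaddition of a nitrile ylide to an alkene.

Now the questions for the whiteboard. How high is the saddle point on the way to that ring? And when we say "the barrier", which number do we mean, given that one saddle point can be quoted in several kinds of energy?

For a common footing, the level is ωB97M-V/def2-TZVP//B3LYP-D3(BJ)/def2-SVP in the gas phase, the energies are given in electronic energy and a barrier is counted from the separated molecules, unless something else is named. Our starting entry is a barrier that comes to 12.6 kcal/mol above the separated molecules, in electronic energy at ωB97M-V/def2-TZVP//B3LYP-D3(BJ)/def2-SVP in the gas phase. Zero-point energy is the first term we bring in, and with it we write a barrier that comes to 13.4 kcal/mol above the separated molecules, in electronic energy with zero-point energy at ωB97M-V/def2-TZVP//B3LYP-D3(BJ)/def2-SVP in the gas phase.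

The enthalpy of activation is the difference in enthalpy between the saddle point and the separated molecules at a given temperature. For our step the board now carries a barrier that comes to 13.0 kcal/mol above the separated molecules, in enthalpy at ωB97M-V/def2-TZVP//B3LYP-D3(BJ)/def2-SVP in the gas phase. Then comes free energy, and here we write a barrier that comes to 25.7 kcal/mol above the separated molecules, in free energy (harmonic, 1 atm) at ωB97M-V/def2-TZVP//B3LYP-D3(BJ)/def2-SVP in the gas phase. How do the low modes enter? The next entry is a barrier that comes to 26.3 kcal/mol above the separated molecules, in free energy (low modes after Grimme, 1 atm) at ωB97M-V/def2-TZVP//B3LYP-D3(BJ)/def2-SVP in the gas phase.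

And what do we write once we turn to the standard state? It gives us two further entries. One is a barrier that comes to 23.8 kcal/mol above the separated molecules, in free energy (harmonic, 1 M) at ωB97M-V/def2-TZVP//B3LYP-D3(BJ)/def2-SVP in the gas phase. The other is a barrier that comes to 24.4 kcal/mol above the separated molecules, in free energy (low modes after Grimme, 1 M) at ωB97M-V/def2-TZVP//B3LYP-D3(BJ)/def2-SVP in the gas phase.

Where does the step lead? The step shows a -68.6 kcal/mol reaction energy between the minima at the two ends of the path, in electronic energy at ωB97M-V/def2-TZVP//B3LYP-D3(BJ)/def2-SVP in the gas phase. We also record a -58.6 kcal/mol reaction energy between the minima at the two ends of the path, in electronic energy at B3LYP-D3(BJ)/def2-SVP in the gas phase.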